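A phenyl group and a cyclopropyl group sit on neighbouring carbons of the four-membered ring in the cyclobutenone `O=[C:8]1[CH:3]=[C:7](c2ccccc2)[C@H:6]1C1CC1`. Going round the ring, the carbonyl carbon C8 comes first, then C3 with one hydrogen, then C7 with the phenyl group, then C6 with the cyclopropyl group and one hydrogen, and C6 is bonded back to C8. The ring double bond lies between C3 and C7, so the phenyl group stands directly on it. C6 is the one saturated ring carbon and the one stereocentre of the reactant, and it joins the carbonyl carbon to the alkene carbon that carries the phenyl group. The cyclopropyl group thus sits right beside the link between C6 and C8.

The step leads to `O=[C:8]=[CH:3]/[C:7](c1ccccc1)=[CH:6]/C1CC1`, an open chain with a ketene at one end. All four ring carbons remain, in the chain order C8, C3, C7, C6. Comparing the two structures, one bond breaks, C8-C6, and no bond forms. With curved arrows, the electron pair of C8-C6 moves in between C7 and C6, and the pair of the ring double bond moves in between C8 and C3. C8 then carries two double bonds, one to oxygen and one to C3, and this is the ketene unit. C3-C7 is now the single bond that links the ketene unit to the alkene. Each hydrogen stays on its carbon, and the phenyl and cyclopropyl groups come through with all their own bonds intact. Across the C7-C6 double bond of the product as drawn, the cyclopropyl group stands trans to C3. What the structures leave open is the height of the barrier to this opening.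

Energies are electronic, at B3LYP-D3(BJ)/def2-SVP; the barrier is counted from the minimum at the reactant end of the path; each number in a solvent rests on single points at the gas-phase geometries and is set against the gas phase; 0.5 kcal/mol or less counts as about the same. For this ring opening the calculation finds a barrier of 23.7 kcal/mol in the gas phase. With the conductor-like model, acetonitrile raises the barrier by 2.0 kcal/mol; toluene raises it by 1.1 kcal/mol. With SMD, acetonitrile raises the barrier by 2.1 kcal/mol; toluene raises it by 1.2 kcal/mol. The conductor-like model and SMD lie within 0.5 kcal/mol of each other in the barrier, for each solvent. Charges are IAO charges. The labelled atoms are the carbonyl carbon C8, the ring carbon C3 with its hydrogen, the phenyl-bearing carbon C7 and the cyclopropyl-bearing carbon C6, and the bonds that change at them are C8-C6, which breaks, C8-C3 and C7-C6, which each rise to a double bond, and C3-C7, which drops to a single bond. At the transition state the labelled atoms bear 0.13 e more charge, signs aside, than at the reactant end of the path. Take 100 steps computed alike whose labelled atoms bear over 0.10 e more charge, signs aside, at the transition state: acetonitrile in the conductor-like model lowers the barrier in 64 of them, leaves it about the same in 21 and raises it in 15; this step is among the 15 with the higher barrier; in SMD acetonitrile raises this step's barrier.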